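What can be read off before any energy is named? In `CC(=O)/[CH:5]=[N+:9](/C)[O-:1]`, C5 carries one hydrogen and a carbonyl group, and that carbonyl carbon bears a methyl group. C5 is joined by a double bond to N9, which has a formal positive charge and bears a methyl group and O1, with its formal negative charge. In `CC(C)(C)[C:8]#[CH:6]`, the terminal carbon C6 carries one hydrogen, and C8 carries a tert-butyl group.

The whole step as drawn is `CC(=O)/[CH:5]=[N+:9](/C)[O-:1].CC(C)(C)[C:8]#[CH:6]>>CC(=O)[C@@H:5]1[N:9](C)[O:1][CH:6]=[C:8]1C(C)(C)C`. As drawn, from left to right, this step is a 1,3-dipolar cycloaddition of a nitrone to an alkyne. Two bonds form, C5-C8 and O1-C6. C5-N9 drops to a single bond, and C8-C6 is drawn triple on the left and double on the right. In the product as drawn, C5, N9, O1, C6 and C8 make up a ring of five atoms.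

What stands behind a barrier for this step? The saddle point and the minima on both sides were optimised at B3LYP-D3(BJ)/def2-SVP, and every other level here is a single point on those geometries. At the saddle point the reacting atoms form a ring of five atoms, and the structure is s-trans: the oxygen of the carbonyl group on C5 lies on the side of its bond to C5 away from the double bond C5-N9. So a sceptic has three questions. How high is the barrier at the geometry's own level? What does each other level give for this same saddle point? How far does each of those numbers stand from the first?

Throughout, energies are given in electronic energy at B3LYP-D3(BJ)/def2-SVP in the gas phase and a barrier is counted from the separated molecules, unless something else is named. The calculation arrives at a barrier that comes to 8.7 kcal/mol above the separated molecules, in electronic energy at B3LYP-D3(BJ)/def2-SVP in the gas phase. What of the first single point? It brings a barrier that comes to 14.4 kcal/mol above the separated molecules, in electronic energy at B3LYP-D3(BJ)/def2-TZVP//B3LYP-D3(BJ)/def2-SVP in the gas phase. A change of level then leads to a barrier that comes to 10.0 kcal/mol above the separated molecules, in electronic energy at M06-2X/6-31G(d)//B3LYP-D3(BJ)/def2-SVP in the gas phase. The next single point yields a barrier that comes to 15.1 kcal/mol above the separated molecules, in electronic energy at M06-2X/def2-TZVP//B3LYP-D3(BJ)/def2-SVP in the gas phase. The last of the series stands at a barrier that comes to 13.7 kcal/mol above the separated molecules, in electronic energy at ωB97M-V/def2-TZVP//B3LYP-D3(BJ)/def2-SVP in the gas phase.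

What about the other end of the path, the product? The geometry's own level has a reaction energy of -46.6 kcal/mol between the separate, relaxed molecules of the two sides, in electronic energy at B3LYP-D3(BJ)/def2-SVP in the gas phase. The single points, in the same sequence, open with a reaction energy of -38.5 kcal/mol between the separate, relaxed molecules of the two sides, in electronic energy at B3LYP-D3(BJ)/def2-TZVP//B3LYP-D3(BJ)/def2-SVP in the gas phase. Next stands a reaction energy of -53.4 kcal/mol between the separate, relaxed molecules of the two sides, in electronic energy at M06-2X/6-31G(d)//B3LYP-D3(BJ)/def2-SVP in the gas phase. After it comes a reaction energy of -45.5 kcal/mol between the separate, relaxed molecules of the two sides, in electronic energy at M06-2X/def2-TZVP//B3LYP-D3(BJ)/def2-SVP in the gas phase. The series closes with a reaction energy of -48.3 kcal/mol between the separate, relaxed molecules of the two sides, in electronic energy at ωB97M-V/def2-TZVP//B3LYP-D3(BJ)/def2-SVP in the gas phase.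

That leaves the third question, asked of each barrier in turn. How far from the starting number is the first single point? Here set against B3LYP-D3(BJ)/def2-SVP, B3LYP-D3(BJ)/def2-TZVP//B3LYP-D3(BJ)/def2-SVP raises the barrier, counted from the separated molecules, by 5.7 kcal/mol; both barriers are in electronic energy in the gas phase. And the second? In this case set against B3LYP-D3(BJ)/def2-SVP, M06-2X/6-31G(d)//B3LYP-D3(BJ)/def2-SVP raises the barrier, counted from the separated molecules, by 1.3 kcal/mol; both barriers are in electronic energy in the gas phase. What separates the third? For this one, set against B3LYP-D3(BJ)/def2-SVP, M06-2X/def2-TZVP//B3LYP-D3(BJ)/def2-SVP raises the barrier, counted from the separated molecules, by 6.4 kcal/mol; both barriers are in electronic energy in the gas phase. And the fourth? Finally, set against B3LYP-D3(BJ)/def2-SVP, ωB97M-V/def2-TZVP//B3LYP-D3(BJ)/def2-SVP raises the barrier, counted from the separated molecules, by 5.0 kcal/mol; both barriers are in electronic energy in the gas phase.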